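The bonds to be made and broken, named by their atom labels, are read from the reaction `C[C:9](=O)[CH2:7]N[CH:4]=[O:3]>>C[C:9](=O)[O:3][C@H:4]1N[CH2:7]1`. What changes in this step is this: a carbon-carbon bond forms, a carbon-oxygen bond forms, a carbon-carbon bond breaks and a carbon-oxygen double bond becomes a single bond; the class of this step holds steps that start from one molecule, taken from two public data sets and computed anew, that share one pattern of such changes with it. The class takes in which changing bonds share an atom and leaves out all else in a structure; in size the members go up to 10 non-hydrogen atoms. The reactant is an open-chain molecule with two carbonyl groups, a ketone and a formamide, joined through one nitrogen that also carries a hydrogen. C9 is the ketone carbon, bearing a methyl group and its carbonyl oxygen. C7 is the methylene carbon between C9 and the nitrogen. C4 is the formyl carbon on that nitrogen; it bears one hydrogen and is doubly bonded to O3. C7 and C4 are both attached to the nitrogen and stand one atom apart. The C7-C9 bond breaks, the C7-C4 bond forms, the C9-O3 bond forms, and C4-O3 drops to a single bond. The product is an aziridine with an acetate ester on its ring. The new C7-C4 bond closes a three-membered ring of C7, C4 and the nitrogen. The new C9-O3 bond makes C9 an ester carbonyl carbon, and C4, now bearing the ester oxygen O3, is a stereocentre, drawn as one enantiomer. Electronic energies in the gas phase, barriers from the minimum at the reactant end of the path; both levels on geometries from B3LYP-D3(BJ)/def2-SVP. Between B3LYP-D3(BJ)/def2-SVP and ωB97M-V/def2-TZVP this step's barrier moves by -3.0 kcal/mol: from 93.9 kcal/mol to 90.9 kcal/mol. Of its class 119 steps are computed alike: for them that move has a median of -0.3 kcal/mol, and eight of ten lie between -3.0 kcal/mol and +3.2 kcal/mol: this step lies at the lower edge of that span. The class's median move is small, -0.3 kcal/mol, so it is the allowance that counts; for a next step of this class computed alike, add the class's median to its barrier at B3LYP-D3(BJ)/def2-SVP and allow 3.5 kcal/mol either way for the barrier at ωB97M-V/def2-TZVP: in the class itself that held for eight of ten or more of the steps. This step's own barriers, 93.9 kcal/mol at B3LYP-D3(BJ)/def2-SVP and 90.9 kcal/mol at ωB97M-V/def2-TZVP, differ by 3.0 kcal/mol; adding the median gives 93.6 kcal/mol and leaves 2.7 kcal/mol: within the allowance. The 119 steps counted include this step.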